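`O=[C:9]=[C:7](Cl)Cl.CC[C:6]#[C:3]F`

Look at what has to happen here. Two bonds have to be made, C7-C3 and C9-C6, and you can read them straight off the reaction: `O=[C:9]=[C:7](Cl)Cl.CC[C:6]#[C:3]F>>CC[C:6]1=[C:3](F)[C:7](Cl)(Cl)[C:9]1=O`. Does anything have to be broken? Nothing comes apart outright, yet C7-C9 drops to a single bond, and C6-C3 goes from the triple bond of `CC[C:6]#[C:3]F` to the double bond of the new ring. What does each atom carry? C7 holds two chlorine atoms, C9 keeps its oxygen as a carbonyl group, C3 holds the fluorine and C6 holds the ethyl group. The product `CCC1=C(F)C(Cl)(Cl)C1=O` contains a four-membered ring.

As drawn, from left to right, this step is a [2+2] cycloaddition of a ketene with an alkyne to a cyclobutenone.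

So what is open? How high is the saddle point on the way to that ring? And do you get one number for it, or several, once you change how its energy is computed?

Let us fix a convention, and you will see what it covers: the level is ωB97M-V/def2-TZVP//B3LYP-D3(BJ)/def2-SVP in the gas phase, the energies are given in electronic energy and a barrier is counted from the separated molecules, unless something else is named. On that footing, the step has a barrier of 17.9 kcal/mol at ωB97M-V/def2-TZVP//B3LYP-D3(BJ)/def2-SVP in the gas phase, in electronic energy, above the separated molecules.

Now hold on to the same structures and change only the way their energies are evaluated. With the saddle point and the minima on both sides kept as optimised at B3LYP-D3(BJ)/def2-SVP, the barrier in electronic energy above the separated molecules in the gas phase comes to 10.8 kcal/mol at B3LYP-D3(BJ)/def2-SVP, 18.9 kcal/mol at M06-2X/def2-TZVP, 16.2 kcal/mol at ωB97X-D/6-311+G(d,p), 15.3 kcal/mol at ωB97X-D/def2-SVP and 17.9 kcal/mol at ωB97M-V/def2-TZVP.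

What is your reference for comparing these? Take the level on which the geometries were optimised, where the calculation arrives at a barrier of 10.8 kcal/mol at B3LYP-D3(BJ)/def2-SVP in the gas phase, in electronic energy, above the separated molecules. Three shifts can be read against that reference, so take them one at a time. For the first pair, from B3LYP-D3(BJ)/def2-SVP to ωB97X-D/def2-SVP//B3LYP-D3(BJ)/def2-SVP the barrier, counted from the separated molecules, rises by 4.5 kcal/mol; both barriers are in electronic energy in the gas phase. Next, from B3LYP-D3(BJ)/def2-SVP to ωB97X-D/6-311+G(d,p)//B3LYP-D3(BJ)/def2-SVP the barrier, counted from the separated molecules, rises by 5.4 kcal/mol; both barriers are in electronic energy in the gas phase. And for the third pair, from B3LYP-D3(BJ)/def2-SVP to M06-2X/def2-TZVP//B3LYP-D3(BJ)/def2-SVP the barrier, counted from the separated molecules, rises by 8.1 kcal/mol; both barriers are in electronic energy in the gas phase.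

Where does the step lead, then, once the ring has closed? The step shows a reaction energy of -66.6 kcal/mol at B3LYP-D3(BJ)/def2-SVP in the gas phase, in electronic energy, between the minima at the two ends of the path. It also shows a reaction energy of -68.2 kcal/mol at ωB97M-V/def2-TZVP//B3LYP-D3(BJ)/def2-SVP in the gas phase, in electronic energy, between the minima at the two ends of the path.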